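The alkene `[CH2:7]=[C:8](C)C` carries two methyl groups on C8, while C7 is a plain methylene end. The peracid `C[C:2](=[O:10])[O:3][OH:4]` has an acetyl carbon C2 bonded to the carbonyl oxygen O10 and to O3, and O3 is bonded to O4, which bears H4.

Which bonds must change? C7-O4 forms and C8-O4 forms, which closes the three-membered ring of `C[C:8]1(C)[CH2:7][O:4]1`. O4-O3 breaks and O4-H4 breaks. H4-O10 forms, giving `CC(=O)O`.

How high should the climb be? The forecaster pictured one cyclic transfer of oxygen with the hydrogen relayed across the peracid in the same motion. It reasoned that bond making and bond breaking would be well synchronised, so that little charge should develop. The forecaster argued that the two methyl groups on C8 should make the double bond a readier partner for the incoming oxygen. It thought that the acetyl group should make the peracid a good oxygen donor.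

How much energy should be released? Mistaking the new carbonyl for a net gain, when it only replaces the peracid's own, the forecaster reasoned that a weak oxygen-oxygen bond and a pi bond would be traded for two carbon-oxygen bonds and a strong carbonyl group. It expected the small ring to offset this only in part.

A convention comes before any energy: energies are given in electronic energy at ωB97M-V/def2-TZVP//B3LYP-D3(BJ)/def2-SVP in the gas phase, unless something else is named, and a barrier is counted from the separated molecules. For the saddle point the calculation finds a barrier in electronic energy above the separated molecules at ωB97M-V/def2-TZVP//B3LYP-D3(BJ)/def2-SVP in the gas phase that comes to 21.7 kcal/mol. On the height of the climb, the blind forecast of 13.0 kcal/mol for the barrier in electronic energy above the separated molecules at ωB97M-V/def2-TZVP//B3LYP-D3(BJ)/def2-SVP in the gas phase lies 8.7 kcal/mol under the calculated value. Across the whole step stands a -51.0 kcal/mol reaction energy in electronic energy between the separate, relaxed molecules of the two sides at ωB97M-V/def2-TZVP//B3LYP-D3(BJ)/def2-SVP in the gas phase. The blind forecast of -57.0 kcal/mol for the reaction energy in electronic energy between the separate, relaxed molecules of the two sides at ωB97M-V/def2-TZVP//B3LYP-D3(BJ)/def2-SVP in the gas phase lies 6.0 kcal/mol under the calculated value.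

What do the other kinds of energy do to this number? With vibrations included, going from electronic energy to electronic energy with zero-point energy at B3LYP-D3(BJ)/def2-SVP in the gas phase moves the barrier, counted from the separated molecules, by 0.2 kcal/mol, which counts as about the same. One kind further, going from electronic energy to enthalpy at B3LYP-D3(BJ)/def2-SVP in the gas phase moves the barrier, counted from the separated molecules, by 0.2 kcal/mol, which counts as about the same.

The free energy of activation is the free energy of the transition state minus that of the chosen starting point, thermal and entropic terms included. Here the result is a barrier in free energy (harmonic, 1 atm) above the separated molecules at ωB97M-V/def2-TZVP//B3LYP-D3(BJ)/def2-SVP in the gas phase that comes to 31.6 kcal/mol. With the other treatment of the low modes comes a barrier in free energy (low modes after Grimme, 1 atm) above the separated molecules at ωB97M-V/def2-TZVP//B3LYP-D3(BJ)/def2-SVP in the gas phase that comes to 32.9 kcal/mol. The change of standard state leaves a barrier in free energy (harmonic, 1 M) above the separated molecules at ωB97M-V/def2-TZVP//B3LYP-D3(BJ)/def2-SVP in the gas phase that comes to 29.7 kcal/mol.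

From where else can one count? The two molecules form a complex, and from it the same saddle point has a barrier in electronic energy above the complex of the two partners at ωB97M-V/def2-TZVP//B3LYP-D3(BJ)/def2-SVP in the gas phase that comes to 26.4 kcal/mol. In free energy that starting point gives a barrier in free energy (harmonic, 1 atm) above the complex of the two partners at ωB97M-V/def2-TZVP//B3LYP-D3(BJ)/def2-SVP in the gas phase that comes to 26.4 kcal/mol.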